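`C[C:2]1(C)[O:9][CH:1]=[C:3]1C(=O)C(F)(F)F>>C[C:2](C)=[C:3](C(=O)C(F)(F)F)[CH:1]=[O:9]`

`C[C:2]1(C)[O:9][CH:1]=[C:3]1c1ccco1>>C[C:2](C)=[C:3](c1ccco1)[CH:1]=[O:9]`

Each of the two reactions drawn here, read from left to right, is a four-electron ring opening of a 2H-oxete.

The single change between the two structures is the group on C3: a trifluoroacetyl group in the trifluoroacetyl member, a 2-furyl group in the 2-furyl member. Each reactant is a four-membered ring of one oxygen and three carbons, with one double bond in the ring. Reading the labels: O9 is bonded to C1 and C2, C1 carries one hydrogen and is double-bonded to C3, C3 is bonded to C2, and C2 carries two methyl groups. The drawn change is the same for both members. O9-C2 breaks and the ring opens. O9-C1 rises to a double bond, C3-C2 rises to a double bond, and C1-C3 drops to a single bond. The varied group is attached directly to C3, an atom whose two ring bonds both change, and it sits next to C2, the atom that loses O9. Its own bond to C3 is single on both sides of the drawing. The products are open chains: C1 is now an aldehyde carbon on C3, and C3 is double-bonded to C2, which still carries its two methyl groups. The trifluoroacetyl member's product has the aldehyde and the trifluoroacetyl group on C3, and the 2-furyl member's product has the aldehyde and the furan ring there.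

A gap is called only where it is larger than 1.0 kcal/mol; both media are asked on one set of geometries, optimised in the gas phase; both members' barriers are counted from the reactant at its lowest located minimum; the kind of energy and the level stay the same throughout: electronic energy, at B3LYP-D3(BJ)/def2-SVP. In the gas phase the calculation gives 18.9 kcal/mol for the trifluoroacetyl member and 24.2 kcal/mol for the 2-furyl member, a gap of 5.3 kcal/mol with the trifluoroacetyl member as the lower. The trifluoroacetyl member's barrier stands at 17.6 kcal/mol and the 2-furyl member's at 23.3 kcal/mol in a conductor-like polarizable continuum model of toluene: the two lie 5.7 kcal/mol apart, and the trifluoroacetyl member has the lower barrier. The barriers move by -1.3 kcal/mol for the trifluoroacetyl member and by -0.9 kcal/mol for the 2-furyl member between the gas phase and the conductor-like model of toluene; the gap between the two, counted as the 2-furyl member's barrier less the trifluoroacetyl member's, changes from +5.3 kcal/mol to +5.7 kcal/mol, by 0.4 kcal/mol. Among 368 counted pairs that 264 reactions of the class form, a gap moves by 0.2 kcal/mol in the median where a barrier moves by 1.0 kcal/mol (sizes alone), and by 0.5 kcal/mol or less in eight pairs of ten; among the 296 pairs with a called gap in the gas phase the order is the same in the conductor-like model of toluene for 289, the other way round for none and too close to call for 7; the count holds this pair too. Should a further pair of this class come up, the gap in the gas phase stands for the gap in the conductor-like model of toluene, give or take 0.5 kcal/mol in eight cases of ten; a single barrier is another matter: its median move, 1.0 kcal/mol, is at least twice the gap's, 0.2 kcal/mol; these numbers leave aside how near the continuum model comes to the truth. The gap of this pair moves by 0.4 kcal/mol, which lies within the 0.5 kcal/mol of eight in ten; the pair's order holds: the trifluoroacetyl member has the lower barrier in the gas phase and in the conductor-like model of toluene.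

How often such an estimate holds was counted on some computed cases of the class; for further cases it may hold less often.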